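What the forecaster could see was the drawn step and the bonds that change in it; what it could not see was any number of the calculation. The step as drawn is `CC(C)NC[C@@H]1c2cc(O)c(O)cc2CC[N@@H+:4]1[C@:6](Oc1ccccc1)(OC(C)(C)C)[O-:11].c1ccc[nH:3][c:10]1=[O:1]>>c1c(O[C@:6](OC(C)(C)C)([N:4]2CCc3cc(O)c(O)cc3[C@H]2CNC(C)C)[OH:11])cccc1.c1cc[c:10]([OH:1])[n:3]c1`. As drawn, the step is a proton relay through 2-pyridone which converts a zwitterionic tetrahedral adduct into the neutral form.

In the reactants N4 carries H4 and a formal positive charge, and O11 on C6 carries a formal negative charge. C6 also bears a phenoxy group and a tert-butoxy group. The pyridone holds H3 on N3 and O1 on C10. In the products O11 bears the former H3, O1 bears the former H4, and N3 and N4 have lost their hydrogens. The bonds O11-H3 and H4-O1 form, and N4-H4 and N3-H3 break.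

The forecaster pictured a concerted double relay with the pyridone bridging the adduct in a cyclic array. It reasoned that a charge-separated adduct should be poorly stabilised. The alkoxide should be very basic and the ammonium should be strongly acidic. The forecaster pictured the two charges one carbon apart. Neutralising them should give a strong driving force even after the cost of tautomerising the pyridone. The forecaster assumed short, tight contacts in the reactant. It expected the loss of zero-point energy in the two stretching modes to bring the barrier down further. The forecaster concluded with one figure for the barrier.

For the lengths, the forecaster reasoned that the alkoxide should supply the strongest driving force. It expected N3-H3 to be substantially stretched at the transition state. Transient pyridonate character should then pull H4 off the ammonium. N4-H4 was expected to be clearly lengthened but less advanced than N3-H3.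

The neural network potential OrbMol v2 supplied both energies and geometries. Barriers count from the reactant-side minimum, in gas-phase free energy (low modes after Grimme, 298 K, 1 atm), except where stated; in that minimum the molecules lie together as one complex. This step has a barrier that comes to 3.6 kcal/mol. The blind forecast of 3.0 kcal/mol for the barrier lies 0.6 kcal/mol under the calculated value. The path was followed from one starting conformer.

Next come the two bonds that form. H4-O1 in the transition structure, 1.38 Å, is longer than O11-H3, 1.09 Å. The two new bonds come out as O11-H3 at 0.99 Å at the path's product end and H4-O1 at 1.00 Å at the path's end. The bond orders are of Wiberg's kind, by GFN2-xTB. The bonds that form carry a bond order of 0.60 for O11-H3 in the transition state and a bond order of 0.28 for H4-O1. The bonds that break carry a bond order of 0.60 for N4-H4 and a bond order of 0.26 for N3-H3. Two further bonds in the same structure have a bond order of 1.09 for C6-O11 and a bond order of 1.35 for O1-C10.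

At N4 the two structures give N4-H4 at 1.05 Å at the path's reactant end and N4-H4 at 1.15 Å at the transition state. The guess of 1.22 Å for N4-H4 is 0.07 Å longer than the calculated value. At N3 the pair is N3-H3 at 1.05 Å at the reactant end and N3-H3 at 1.45 Å in the transition state. The guess of 1.38 Å for N3-H3 is 0.07 Å shorter than the calculated value. The potential aims to copy ωB97M-V in def2-TZVPD. The energy of the saddle point was lowered by three tenths of a kcal/mol, a correction fitted to DFT on steps of this kind.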